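The bonds to be made and broken are read off the reaction as drawn, `FC(F)(F)c1cccc([C:5]([CH:4]=[C:6]=[O:1])=[O:3])c1.CO[C:8]#[CH:2]>>CO[c:8]1[o:3][c:5](-c2cccc(C(F)(F)F)c2)[cH:4][c:6](=[O:1])[cH:2]1`. O3-C8 forms and C6-C2 forms, and no bond breaks outright.

What does each reactant bring to these bonds? The ketene reactant has C6 doubly bonded to both C4 and O1. C4 is joined by a single bond to C5, a carbonyl carbon that bears O3 and the aryl ring with its trifluoromethyl group. In the alkyne, a triple bond links C8, which bears the methoxy group, to C2, which bears the hydrogen.

What do the new bonds close? O3, C5, C4 and C6 form a four-atom stretch of the ketene reactant, and C8 and C2 form a two-atom stretch of the alkyne, so O3-C8 and C6-C2 join the ends of one stretch to the ends of the other. The product as drawn holds a six-membered ring with one ring oxygen. Going round that ring, one meets O3, C5, C4, C6, C2 and C8.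

Where do the multiple bonds end up? As drawn, the carbonyl at C5 is gone: O3 is a ring oxygen with single bonds to C5 and C8. C5 now has its double bond to C4, and C6 keeps O1 as a carbonyl oxygen. The triple bond of the alkyne has become the ring double bond between C2 and C8, with the methoxy group still on C8. Nothing leaves: the product holds every atom of both reactants.

How much energy does this reorganisation cost?

Energies are electronic, at B3LYP-D3(BJ)/def2-SVP; the barrier is counted from the complex of the two partners; each number in a solvent rests on single points at the gas-phase geometries and is set against the gas phase; 0.5 kcal/mol or less counts as about the same. The calculation gives this step a barrier of 9.0 kcal/mol in the gas phase.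

In acetonitrile the conductor-like model raises the barrier by 1.1 kcal/mol and SMD raises it by 1.2 kcal/mol. In toluene the conductor-like model raises the barrier by 0.6 kcal/mol and SMD raises it by 0.3 kcal/mol: the second counts as about the same as in the gas phase. Between the two solvents in the conductor-like model the barrier differs by 0.5 kcal/mol, which counts as about the same.

The charges are IAO charges. The labelled atoms are O1 and C6 of the ketene end, C4 next to it, C5 and O3 of the carbonyl, and C8 and C2 of the alkyne; at them O3-C8 and C6-C2 form, C5-C4 rises to a double bond, O3-C5 and C4-C6 each drop to a single bond, and C8-C2 drops to a double bond. Signs aside, the labelled atoms bear about as much charge at the transition state as at the reactant end of the path. In every 100 steps computed alike whose labelled atoms bear about as much charge, signs aside, at the transition state, acetonitrile in the conductor-like model lowers the barrier in 46, raises it in 18 and leaves it about the same in 36: this step belongs to the 18 with the higher barrier; in SMD acetonitrile raises this step's barrier.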